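Read the drawing first: `CCC[NH2+:5][C@@](OCC(F)(F)F)(c1c(O)cc(Cl)cc1/C=C/c1ccc2ccccc2c1)[O-:8].c1cc[nH:2][c:4](=[O:6])c1>>CCC[NH:5][C@@](OCC(F)(F)F)(c1c(O)cc(Cl)cc1/C=C/c1ccc2ccccc2c1)[OH:8].c1cc[n:2][c:4]([OH:6])c1`. In the substrate, N5 carries a propyl group, two hydrogens (H5 is one of them) and a formal plus charge. N5 is bonded to a carbon that also bears O8, with its formal minus charge, a trifluoroethoxy group and an aryl ring. That ring has a hydroxy group, a chlorine and a naphthylvinyl arm. The pyridone is a six-membered ring. In it, H2 is bonded to N2, and N2 is bonded to C4, which is double-bonded to O6.

What happens here is a proton relay through 2-pyridone that turns a zwitterionic tetrahedral adduct into the neutral form.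

Two bonds form, O8-H2 and H5-O6, and two break, N5-H5 and N2-H2. In the reactants H2 is on N2 and H5 is on N5; in the products the former H2 is on O8 and the former H5 is on O6. Both charged atoms of the substrate take part, and neither is charged in the product. On the other partner, O6-C4 becomes a single bond, and the ring is drawn as a hydroxypyridine.

Where does H2 stand between N2 and O8 in the transition structure? Where does H5 stand between N5 and O6? For scale, the optimised structure shows N5-H5 at 1.05 Å at the reactant end and N2-H2 at 1.05 Å at the reactant end. Now the saddle point: H2 has N2-H2 of length 1.30 Å at the saddle point and O8-H2 at 1.19 Å in the transition state. H5 has N5-H5 at 1.21 Å at the saddle point and H5-O6 at 1.29 Å at the transition state. For comparison, the computed product has O8-H2 of length 1.00 Å in the path's last minimum and H5-O6 at 1.00 Å at the path's end.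

Lengths are one measure; what do the bond orders say? Note on those: GFN2-xTB provided the bond orders, of Wiberg's kind. The two new bonds show a bond order of 0.46 for O8-H2 at the transition state and a bond order of 0.35 for H5-O6. The two breaking bonds show a bond order of 0.53 for N5-H5 and a bond order of 0.40 for N2-H2. On the pyridone carbon there is a bond order of 1.33 for O6-C4.

Last two questions: what is the barrier, and where does the step end?

OrbMol v2 (a neural network potential) yielded the energies and geometries. For the energies, the scale is gas-phase electronic energy, from the minimum at the start of the path, save where noted; at the reactant end the molecules lie together as one complex. This step has a barrier of 5.7 kcal/mol. It closes with a -1.3 kcal/mol reaction energy between the path's two minima, where the products lie together as one complex. The barrier belongs to a single starting conformer. The potential approximates ωB97M-V in def2-TZVPD. A fit to DFT on related steps lowered the energy of the saddle point by three tenths of a kcal/mol.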